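Let us put the whole step on the board and simply look at it for a while: `CC(C)[C:6]#[N+:8][CH2-:5].C/[N:3]=[CH:4]/CC(F)(F)F>>CC(C)[C:6]1=[N:8][CH2:5][N:3](C)[C@H:4]1CC(F)(F)F`. On the left-hand molecule an isopropyl group sits on C6, and C6 is joined through N8 to the methylene end C5. As drawn, N8 carries the positive formal charge and C5 the negative one. On the second molecule a methyl group sits on N3, and C4 carries one hydrogen and a methylene that links it to the trifluoromethyl group. Those substituents stay where they are, on atoms that end up in the ring.

Now we trace what has to change. Two bonds form: C6-C4 is one new bond, and C5-N3 is the other. C4-N3 drops to a single bond, and C6-N8 drops from a triple to a double bond. The product is a five-membered ring, with the isopropyl group still on C6, the methyl group still on N3, and C4 drawn as a stereocentre.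

The step drawn here, read from left to right, is a 1,3-dipolar cycloaddition of a nitrile ylide to an imine.

We locate the saddle point and the minima on both sides at B3LYP-D3(BJ)/def2-SVP, and each other level is a single point on those geometries. Two questions go up on the board. What barrier does each level give for this saddle point? And how far does each number lie from the one at the level of the geometry?

One convention before any energy: what follows is electronic energy at B3LYP-D3(BJ)/def2-SVP in the gas phase, with each barrier counted from the separated molecules, wherever nothing else is named. We start from the reference, where the calculation gives a 2.1 kcal/mol barrier at B3LYP-D3(BJ)/def2-SVP in the gas phase, in electronic energy, above the separated molecules. Next to it we write a 10.4 kcal/mol barrier at B3LYP/def2-SVP//B3LYP-D3(BJ)/def2-SVP in the gas phase, in electronic energy, above the separated molecules. Taking the names in turn, the next entry is a 5.3 kcal/mol barrier at M06-2X/def2-TZVP//B3LYP-D3(BJ)/def2-SVP in the gas phase, in electronic energy, above the separated molecules. Then comes a 4.1 kcal/mol barrier at ωB97X-D/def2-SVP//B3LYP-D3(BJ)/def2-SVP in the gas phase, in electronic energy, above the separated molecules. The column closes with a 5.9 kcal/mol barrier at ωB97X-D/def2-TZVP//B3LYP-D3(BJ)/def2-SVP in the gas phase, in electronic energy, above the separated molecules.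

Now the two ends of the step, the two molecules on the left and the ring on the right, taken in the same order of names. For the reference we write a reaction energy of -63.3 kcal/mol at B3LYP-D3(BJ)/def2-SVP in the gas phase, in electronic energy, between the separate, relaxed molecules of the two sides. Beside it goes a reaction energy of -54.1 kcal/mol at B3LYP/def2-SVP//B3LYP-D3(BJ)/def2-SVP in the gas phase, in electronic energy, between the separate, relaxed molecules of the two sides. The next entry is a reaction energy of -65.0 kcal/mol at M06-2X/def2-TZVP//B3LYP-D3(BJ)/def2-SVP in the gas phase, in electronic energy, between the separate, relaxed molecules of the two sides. After that we have a reaction energy of -72.8 kcal/mol at ωB97X-D/def2-SVP//B3LYP-D3(BJ)/def2-SVP in the gas phase, in electronic energy, between the separate, relaxed molecules of the two sides. This column ends with a reaction energy of -66.2 kcal/mol at ωB97X-D/def2-TZVP//B3LYP-D3(BJ)/def2-SVP in the gas phase, in electronic energy, between the separate, relaxed molecules of the two sides.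

That leaves the second question, and we go back to the barriers, name by name. The dispersion term gets a line of its own. At B3LYP-D3(BJ)/def2-SVP, in electronic energy, the D3(BJ) dispersion term lowers the barrier, counted from the separated molecules, by 8.3 kcal/mol. Let us turn to the remaining names on the board. With B3LYP-D3(BJ)/def2-SVP as the reference, M06-2X/def2-TZVP//B3LYP-D3(BJ)/def2-SVP gives a barrier, counted from the separated molecules, that is 3.2 kcal/mol higher, in electronic energy in the gas phase. On the next line, with B3LYP-D3(BJ)/def2-SVP as the reference, ωB97X-D/def2-SVP//B3LYP-D3(BJ)/def2-SVP gives a barrier, counted from the separated molecules, that is 2.0 kcal/mol higher, in electronic energy in the gas phase. And on the last line, with B3LYP-D3(BJ)/def2-SVP as the reference, ωB97X-D/def2-TZVP//B3LYP-D3(BJ)/def2-SVP gives a barrier, counted from the separated molecules, that is 3.8 kcal/mol higher, in electronic energy in the gas phase.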